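We start where the forecaster started, with the structures on the board: `C[SiH2:9][CH2:2][C@H:4](c1ccncc1)[F:6]>>C[SiH2:9][F:6].c1cc([CH:4]=[CH2:2])ccn1`. Si9 is bonded to C2, F6 is bonded to C4, and C2 and C4 are bonded to each other. One methyl group stays on silicon and a pyridine ring stays on C4. As drawn, from left to right, this step is a four-centre beta-elimination of a 2-substituted ethylsilane. Reading the drawing, Si9-F6 forms, Si9-C2 and C4-F6 break, and C2-C4 rises to a double bond.

Let us walk slowly through what somebody would reason from this drawing alone. The forecaster pictured silicon reaching across to fluorine in one motion. The forecaster reasoned that a very strong silicon-fluorine bond and a new carbon-carbon pi bond should pay for the two bonds lost. The forecaster argued that silicon would have to take on an extra neighbour at the transition state. That should keep the barrier up despite the favourable exchange of bonds, and it guessed a figure for that barrier. The forecaster expected C4-F6 to stretch so that fluorine could bridge to silicon. The forecaster reasoned that Si9-C2 would be longer and softer from the outset, so that bond should reach the greater distance at the transition state. It guessed a distance for each of the two. The forecaster inferred that Si9-F6 should be partly formed by then. The forecaster concluded that the bond changes should balance out and that the transition state should be central.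

Now we turn to the calculation, and our conventions go on the board ahead of any energy: unless the sentence names something else, read every energy as free energy (low modes after Grimme, 1 atm) at ωB97M-V/def2-TZVP on geometries from B3LYP-D3(BJ)/def2-SVP in the gas phase and every barrier as measured from the minimum at the reactant end of the path. How high is the climb? The calculation gives a 30.2 kcal/mol barrier above the minimum at the reactant end of the path, in free energy (low modes after Grimme, 1 atm) at ωB97M-V/def2-TZVP//B3LYP-D3(BJ)/def2-SVP in the gas phase. The blind forecast of 40.0 kcal/mol for the barrier in free energy (low modes after Grimme, 1 atm) above the minimum at the reactant end of the path at ωB97M-V/def2-TZVP//B3LYP-D3(BJ)/def2-SVP in the gas phase lies 9.8 kcal/mol over the calculated value. For the step as a whole we have a reaction energy of -24.4 kcal/mol between the minima at the two ends of the path, in free energy (low modes after Grimme, 1 atm) at ωB97M-V/def2-TZVP//B3LYP-D3(BJ)/def2-SVP in the gas phase.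

We look next at the saddle point itself, which has a single imaginary frequency of 465i cm-1. Take the bond that silicon gives up. We start from an Si9-C2 distance of 1.91 Å at the reactant end of the path and arrive at an Si9-C2 distance of 2.09 Å at the transition state. The forecast of 2.25 Å for Si9-C2 is 0.16 Å longer than the calculated value. Over on the carbon that bears fluorine, the path runs from a C4-F6 distance of 1.40 Å at the reactant end of the path to a C4-F6 distance of 1.92 Å at the transition state. The forecast of 1.95 Å for C4-F6 is 0.03 Å longer than the calculated value and counts as a hit. The new contact stands at an Si9-F6 distance of 1.91 Å, on its way to an Si9-F6 distance of 1.64 Å at the product end of the path. Let us stay with the motion at the saddle for a moment: of the stretching of the three forming and breaking bonds in the imaginary mode, C4-F6 makes up 60%.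

Distances alone leave the electrons out, so we add a second measure. Bond orders are Wiberg bond orders in the IAO basis and charges are IAO charges, at B3LYP-D3(BJ)/def2-SVP. On fluorine we find F6 with a charge of -0.33 e at the reactant end of the path and F6 with a charge of -0.52 e at the transition state. We also note Si9 with a charge of 0.79 e at the reactant end of the path and Si9 with a charge of 0.94 e at the transition state. At the saddle point the three bonds on our list read Si9-F6 with a bond order of 0.33, Si9-C2 with a bond order of 0.55 and C4-F6 with a bond order of 0.30. Between the two carbons stands C2-C4 with a bond order of 1.31. Along the path the bonds change in one stage. Si9-F6 has made 47% of its change in bond order at the transition state. Si9-C2 has made 38% of its change in bond order. C4-F6 has made 65% of its change in bond order. At the transition state, Si9-C2 is less advanced than C4-F6. As a group, the three forming and breaking bonds have made 50% of their change in bond order on average at the transition state. The blind forecast that the transition state would be central holds: this is a central transition state.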